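`COC(=O)[c:9]1[n:11][n:7][cH:10][n:8][n:5]1.CCOC(=O)[C:3]#[CH:1]`

C9-C1 and C10-C3 are the two bonds that have to be made in `COC(=O)[c:9]1[n:11][n:7][cH:10][n:8][n:5]1.CCOC(=O)[C:3]#[CH:1]>>CCOC(=O)[C:3]1=[CH:1][C@@:9]2(C(=O)OC)[N:11]=[N:7][C@@H:10]1[N:8]=[N:5]2`.

As drawn, from left to right, this step is a Diels-Alder reaction of an azine with an alkyne.

What has to be broken to make room for them? No pair of atoms bonded on the left comes apart; the change lies in the multiple bonding. C1-C3 is a triple bond on the left and a double bond on the right. C9-N5, C9-N11, N8-C10 and N7-C10 each drop to a single bond. N5-N8 and N11-N7 each rise to a double bond.

What are the two molecules on the left? One is a six-membered ring of four nitrogen atoms and two carbon atoms. Its carbons, C9 and C10, stand across the ring from each other, with N5 and N11 bonded to C9, and N7 and N8 bonded to C10. C9 carries a methyl ester group, and C10 carries a hydrogen. The other molecule is an alkyne, with an ethyl ester group on C3 and a hydrogen on C1.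

What is the molecule on the right? It is a single bridged bicycle with C9 and C10 as its bridgeheads, linked by three bridges of two atoms each: C1-C3, N5-N8 and N11-N7.

What sits at the reacting atoms? C9, bearing the methyl ester group, is bonded to C1, which bears a hydrogen. C10, bearing a hydrogen, is bonded to C3, which bears the ethyl ester group. C1 lies between the two ester-bearing carbons.

By reaction energy is meant the difference between the separate, relaxed molecules of the two sides; one set of geometries, optimised at B3LYP-D3(BJ)/def2-SVP, serves both levels; electronic energies in the gas phase are used throughout. This step's reaction energy reads -48.6 kcal/mol at M06-2X/def2-TZVP and -51.1 kcal/mol at ωB97M-V/def2-TZVP: a shift of -2.5 kcal/mol. For this class (182 counted steps), the median shift is -3.1 kcal/mol, with eight of ten between -4.0 kcal/mol and -2.2 kcal/mol; among those counted, this step lies inside that span. With a further step of this class in hand, take 3.1 kcal/mol off its reaction energy at M06-2X/def2-TZVP to estimate the one at ωB97M-V/def2-TZVP, usually to within 0.9 kcal/mol, that span's farthest reach from its median; such a margin covers the move from one level to the other and says nothing of the error left at the second. Worked on this step, -48.6 kcal/mol less 3.1 kcal/mol makes -51.7 kcal/mol; the value computed at ωB97M-V/def2-TZVP is -51.1 kcal/mol; the difference, 0.6 kcal/mol, is inside the margin; without the median shift the two values lie 2.5 kcal/mol apart.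

How often such an estimate holds was counted on some computed cases of the class; for further cases it may hold less often.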